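The bonds to make and break can be read straight off the drawing, `C[C-:8](O)/[NH+:6]=[CH:5]\N.C[CH3:4]>>C[CH:8](O)[NH:6][CH:5](N)[CH2:4]C`: C8-H4 forms, C5-C4 forms, and C4-H4 breaks. On the left stands `C[C-:8](O)/[NH+:6]=[CH:5]\N`, with a formal negative charge on C8, a formal positive charge on N6 and a double bond from N6 to C5. Its partner `C[CH3:4]` is a plain alkane, holding nothing but carbon-carbon and carbon-hydrogen bonds. In the same step H4 passes from C4 to C8, and C4 itself ends up attached to C5. The product `C[CH2:4][CH:5](N)[NH:6][CH:8](C)O` carries no formal charges, and N6 and C5 are joined there by a single bond.

A synthetic chemist has two plain questions about a step like this. What does it cost to reach the saddle point? And how much does that figure depend on the level used for the energy? A barrier is always a barrier at some level, and the drawing gives no number for either question.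

The saddle point and the minima on both sides were optimised at B3LYP-D3(BJ)/def2-SVP, and every other level named below is a single-point energy on those structures. Barriers are counted from the separated molecules; unless something else is named they are given in electronic energy, in the gas phase, at B3LYP-D3(BJ)/def2-SVP. The calculation puts this step at a barrier of 30.1 kcal/mol in electronic energy above the separated molecules at B3LYP-D3(BJ)/def2-SVP in the gas phase. Next in line, with the dispersion term left out, comes a barrier of 36.2 kcal/mol in electronic energy above the separated molecules at B3LYP/def2-SVP//B3LYP-D3(BJ)/def2-SVP in the gas phase. Another single point on the saddle point and the minima gives a barrier of 33.8 kcal/mol in electronic energy above the separated molecules at M06-2X/def2-TZVP//B3LYP-D3(BJ)/def2-SVP in the gas phase. The remaining single point gives a barrier of 32.8 kcal/mol in electronic energy above the separated molecules at ωB97M-V/def2-TZVP//B3LYP-D3(BJ)/def2-SVP in the gas phase.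

How big is each gap, measured from the level of the geometry? Start with the dispersion term. At B3LYP-D3(BJ)/def2-SVP, in electronic energy, the D3(BJ) dispersion term lowers the barrier, counted from the separated molecules, by 6.2 kcal/mol. Turning to the next single point, going from B3LYP-D3(BJ)/def2-SVP to M06-2X/def2-TZVP//B3LYP-D3(BJ)/def2-SVP, in electronic energy in the gas phase, raises the barrier, counted from the separated molecules, by 3.7 kcal/mol. And for the remaining one, going from B3LYP-D3(BJ)/def2-SVP to ωB97M-V/def2-TZVP//B3LYP-D3(BJ)/def2-SVP, in electronic energy in the gas phase, raises the barrier, counted from the separated molecules, by 2.7 kcal/mol.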